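`C[C@@H:7]1[CH:3]=[C:2](c2ccco2)[CH2:8][C:6]1=[O:1]>>C/[CH:7]=[CH:3]/[C:2](c1ccco1)=[CH2:8].[C-:6]#[O+:1]`

`C[C@H:7]1[CH:3]=[C:2](C=O)[CH2:8][C:6]1=[O:1]>>C/[CH:7]=[CH:3]/[C:2](C=O)=[CH2:8].[C-:6]#[O+:1]`

The two reactions drawn here belong to one class: read from left to right, each is a cheletropic loss of carbon monoxide from a cyclic ketone to a diene.

The two structures differ in the group on C2: the 2-furyl member carries a furan ring there, bonded through the ring carbon next to its oxygen, and the formyl member carries an aldehyde group, bonded through its carbonyl carbon. Each reactant is a cyclopentenone, a ketone whose ring of five carbon atoms holds one carbon-carbon double bond and bears a methyl group. The carbonyl carbon C6 carries O1 and is bonded to C7, which bears the methyl group, and to C8, a methylene carbon; C3 and C2 complete the ring, with the double bond between them. In both members C7-C6 and C8-C6 break, and no bond forms between atoms that were apart. C6 leaves with O1 as carbon monoxide, and C6-O1 rises to a triple bond. In the remaining chain, C7-C3 rises to a double bond, C2-C8 rises to a double bond, and C3-C2 drops to a single bond. The changed group keeps its bond to C2, an atom that neither gains nor loses a neighbour; C2 is bonded to C8, which loses its bond to C6. The products are carbon monoxide and an open-chain diene, with C8 as its methylene end and the group on C2.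

Both members' barriers are counted from the reactant at its lowest located minimum; no lower barrier is named where the two lie within 1.0 kcal/mol; each structure is the one optimised at B3LYP-D3(BJ)/def2-SVP, whatever the level of its energy; the kind of energy and the medium stay the same throughout: electronic energy, in the gas phase. At M06-2X/def2-TZVP the calculation gives 52.8 kcal/mol for the 2-furyl member and 50.3 kcal/mol for the formyl member: the formyl member has the lower one, by 2.5 kcal/mol. The barriers at ωB97M-V/def2-TZVP are 55.2 kcal/mol for the 2-furyl member and 52.9 kcal/mol for the formyl member, a gap of 2.3 kcal/mol with the formyl member as the lower. The change from M06-2X/def2-TZVP to ωB97M-V/def2-TZVP moves the 2-furyl member's barrier by +2.4 kcal/mol and the formyl member's by +2.6 kcal/mol: the gap (the formyl member's barrier less the 2-furyl member's) goes from -2.5 kcal/mol to -2.3 kcal/mol and so moves by 0.2 kcal/mol. Taking the counted pairs of the class together, 320 pairs of 264 reactions, the median size of a barrier's move is 2.4 kcal/mol, that of a gap's move 0.2 kcal/mol; 0.4 kcal/mol or less holds for eight of ten gaps; 144 of the pairs have a gap that is called at M06-2X/def2-TZVP: at ωB97M-V/def2-TZVP the order is kept in 123 of these, turned round in none and too close to call in 21; this pair is one of those counted. When a further pair of the class is taken up, the gap at M06-2X/def2-TZVP stands for the gap at ωB97M-V/def2-TZVP, give or take 0.4 kcal/mol in eight cases of ten; a single barrier is another matter: its median move, 2.4 kcal/mol, is at least twice the gap's, 0.2 kcal/mol; these numbers are on the change of level alone, not on how true either level is. The gap of this pair moves by 0.2 kcal/mol, which lies within the 0.4 kcal/mol of eight in ten; the formyl member has the lower barrier at M06-2X/def2-TZVP and at ωB97M-V/def2-TZVP alike: the order holds.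

How often such an estimate holds was counted on some computed cases of the class; for further cases it may hold less often.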